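`C[N:10]1[C:5](=[O:6])[C:1](=[O:8])[C:4](Cl)=[C:7]1Oc1ccccc1`

Read the reactant from its ring of five atoms, N10, C5, C1, C4 and C7: N10 bears a methyl group, C7 a phenoxy group, C4 a chlorine, and C5 and C1 each a carbonyl oxygen, O6 and O8. The step as drawn is `C[N:10]1[C:5](=[O:6])[C:1](=[O:8])[C:4](Cl)=[C:7]1Oc1ccccc1>>C/[N:10]=[C:7](\Oc1ccccc1)[C:4](Cl)=[C:1]=[O:8].[C-:5]#[O+:6]`. The step drawn here, read from left to right, is a loss of carbon monoxide from a pyrrole-2,3-dione to an imidoylketene. C5 and C1 are two carbonyl carbons bonded to each other, and C5 is also the ring atom bonded to N10. C4 and C7 share the one carbon-carbon double bond of the ring, and C7 is the second ring neighbour of N10. Two bonds break: N10-C5 and C5-C1. C5 has no other bond beyond these two and the one to O6, so their loss frees C5 and O6 as a separate molecule and opens the ring. The C5-O6 double bond rises to a triple bond in that molecule, where C5 carries a formal negative charge and O6 a formal positive one. In the open chain, N10-C7 rises to a double bond, C4-C7 drops to a single bond, and C1-C4 rises to a double bond. N10 now bears the methyl group and a double bond to C7, and C7 bears the phenoxy group. C4 bears the chlorine and a double bond to C1, and C1 has a second double bond, to O8. Both barriers count from the reactant at its lowest located minimum, at B3LYP-D3(BJ)/def2-SVP in the gas phase, with geometries and harmonic frequencies of that level; in this class one molecule passes through the saddle point. Vibrations keep half a quantum each even at absolute zero: the zero-point energy; its change on the way to the saddle point goes into the barrier. This step's barrier goes from 46.6 kcal/mol in electronic energy to 43.2 kcal/mol with zero-point energy: by -3.4 kcal/mol. In the 220 steps counted for this class the median correction is -3.5 kcal/mol, four in five from -3.7 kcal/mol to -3.2 kcal/mol; this step's correction lies inside that range. A margin of 0.3 kcal/mol around the electronic barrier less 3.5 kcal/mol took in at least four in five of these steps: keep it for a further step. Applied here the rule yields 43.1 kcal/mol, the calculation 43.2 kcal/mol; that leaves 0.1 kcal/mol, which is inside the margin.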